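`O=[C:8]1[C:4](O)(O)[C@H:3]1O`

Student: In the opening of this ring to an open-chain aldehyde, what happens to each bond along the way, and how high is the climb?

Let us begin with the bonds. C8-H3 forms. C3-H3 breaks. C4-C8 breaks. C4-C3, drawn single in the reactant, rises to a double bond in the product. The whole change, with labels, is `O=[C:8]1[C:4](O)(O)[C@H:3]1O>>O=[CH:8][C:3](O)=[C:4](O)O`.

Now read the reactant, `O=[C:8]1[C:4](O)(O)[C@H:3]1O`. It is a ring of three carbon atoms. C8 is the carbonyl carbon, C4 bears two hydroxyl groups, and C3 bears one hydroxyl group and the hydrogen H3. In the product, `O=[CH:8][C:3](O)=[C:4](O)O`, the ring is gone. The former H3 sits on C8, which makes C8 an aldehyde carbon, and C8 remains joined to C3 while its link to C4 has been given up. The hydrogen therefore moves from one carbon to its direct neighbour, and the four reacting atoms H3, C3, C4 and C8 form a ring of four atoms at the transition state.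

That leaves several open questions. Where on the path does the transition state lie? Does the ring bond C4-C8 give way in step with the move of the hydrogen, or at another time? And how high is the barrier?

Two conventions are needed for what comes next. On wording, by bond order is meant the Wiberg bond order in the IAO basis. On energies, barriers are counted from the minimum at the reactant end of the path; unless something else is named they are given in electronic energy, in the gas phase, at B3LYP-D3(BJ)/def2-SVP.

We walk from the reactant end. The thing to watch at our first stop is H3 between its two carbon atoms, with the ring bond beside it for reference: 24% into the stretch of the path in which the bonds change, the electronic energy at B3LYP-D3(BJ)/def2-SVP in the gas phase stands at 39.2 kcal/mol above the minimum at the reactant end of the path; C8-H3 is 1.48 Å long (bond order 0.22), C3-H3 is 1.34 Å long (0.58), C4-C8 is 1.65 Å long (0.75).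

The next question is where the top of the path is. In the calculation, the transition state lies at 36% of the stretch of the path in which the bonds change. By that measure of progress, judged by how far the bond changes have come, the transition state is central.

At that summit the computed path shows a barrier of 50.5 kcal/mol in electronic energy above the minimum at the reactant end of the path at B3LYP-D3(BJ)/def2-SVP in the gas phase. A second energy on the same geometry gives a barrier of 52.3 kcal/mol in electronic energy above the minimum at the reactant end of the path at ωB97M-V/def2-TZVP//B3LYP-D3(BJ)/def2-SVP in the gas phase.

Now to the sequence of events. For the new bond to hydrogen, C8-H3 reaches half of its change at 33% of the stretch of the path in which the bonds change. For the ring bond, C4-C8 reaches half of its change at 51% of that stretch. As for their order, along the path C4-C8 lags behind C8-H3. Set against the old bond to hydrogen, along the path C4-C8 lags behind C3-H3. As to the overall shape, along the path the bonds change in one stage.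

What remains is the product end. There, look at the distance between C4 and C8, the two carbon atoms that were ring neighbours, and at H3 in its new place: 99% into the stretch of the path in which the bonds change, the electronic energy at B3LYP-D3(BJ)/def2-SVP in the gas phase stands at 10.5 kcal/mol above the minimum at the reactant end of the path; C8-H3 is 1.12 Å long (bond order 0.88), C3-H3 is 2.13 Å long (0.01), C4-C8 is 2.10 Å long (0.15).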